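`[cH:8]1[cH:2][n:9][n:4][cH:6][n:3]1.COC(OC)[CH:5]=[CH2:1]`

Which bonds have to be made and broken among C1, C2, C5 and C6, and among the ring atoms around them, in this step: `[cH:8]1[cH:2][n:9][n:4][cH:6][n:3]1.COC(OC)[CH:5]=[CH2:1]>>COC(OC)[C@H:5]1[C@@H:6]2[N:4]=[N:9][C@@H:2]([CH:8]=[N:3]2)[CH2:1]1`?

The step drawn here, read from left to right, is a Diels-Alder reaction of an azine with an alkene or allene.

What are the two molecules on the left? `[cH:8]1[cH:2][n:9][n:4][cH:6][n:3]1` is a six-membered ring of three carbon and three nitrogen atoms, in the order C8, C2, N9, N4, C6, N3. `[CH2:1]=[CH:5]C(OC)OC` is a terminal alkene with C1 as its methylene end and C5 as its inner carbon.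

What stands on the right? `COC(OC)[C@@H:5]1[CH2:1][C@@H:2]2[CH:8]=[N:3][C@H:6]1[N:4]=[N:9]2` is a single bicyclic molecule with C2 and C6 as its bridgeheads and three bridges of two atoms each: N9 and N4, C8 and N3, C1 and C5.

Which bonds are new? Two bonds form, both between the alkene and the ring: C2-C1 and C6-C5.

Which bonds are gone? No link between two atoms is lost outright. C1-C5 drops to a single bond. Within the ring, C2-N9, N4-C6, C8-C2 and C6-N3 each drop to a single bond, while N9-N4 and C8-N3 each rise to a double bond.

What sits at the reacting atoms in the product? C2 and C6 each bear one hydrogen, and C1 bears two. C5 bears one hydrogen and the dimethoxymethyl group. The drawing gives C2, C5 and C6 as defined stereocentres.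

Each reaction energy is the difference between the separate, relaxed molecules of the two sides: what the product side has, less what the reactant side has; in this class two molecules become one; a single level serves throughout, B3LYP-D3(BJ)/def2-SVP in the gas phase, for geometries and harmonic frequencies too; each species counts as an ideal gas at 1 atm, 298.15 K. This step's reaction energy: -18.2 kcal/mol in electronic energy, 0.3 kcal/mol in free energy; the correction is +18.5 kcal/mol. The entropy term alone comes to +15.4 kcal/mol: the product is one molecule where two moved and turned freely, and that motion is now vibration; zero-point energy and thermal enthalpy make up the other +3.1 kcal/mol of the correction. For the 22,021 computed steps of whatever class in which two molecules become one, the largest with 28 non-hydrogen atoms, the median of the corrections is +18.1 kcal/mol and four in five fall between +16.1 kcal/mol and +19.7 kcal/mol; a step of an unknown class can go by this: add 18.1 kcal/mol to its electronic reaction energy, give or take 2.0 kcal/mol. The margin is too narrow for some kinds of joining, though, whose correction is only about 15 kcal/mol. Counting this class alone, 586 steps give a median correction of +18.7 kcal/mol, four in five between +17.4 kcal/mol and +20.2 kcal/mol; this step lies inside that range. The class's rule gives a further step's reaction energy in free energy as its electronic reaction energy plus 18.7 kcal/mol, give or take 1.5 kcal/mol, that range's farthest reach from its median; the margins told here describe the correction's spread, not the reaction energy's accuracy. For this step the count of molecules alone leads to -0.1 kcal/mol, the calculation to 0.3 kcal/mol: a gap of 0.4 kcal/mol, inside the count's margin of 2.0 kcal/mol. By the class's rule the estimate is -18.2 kcal/mol plus 18.7 kcal/mol, or 0.5 kcal/mol: a gap of 0.2 kcal/mol to the computed 0.3 kcal/mol, inside that rule's margin of 1.5 kcal/mol; on this step the class's rule is the closer of the two. For steps of this kind the more reliable ωB97M-V/def2-TZVP puts the electronic reaction energy about 4 kcal/mol lower than B3LYP-D3(BJ)/def2-SVP does, which would make it about -22 kcal/mol for this step. In free energy that makes about -4 kcal/mol, which is downhill, not uphill.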